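`C/[N:8]=[C:3](\C(F)(F)F)[O:6][c:4]1ccc([N+](=O)[O-])cc1>>C[N:8]([C:3](C(F)(F)F)=[O:6])[c:4]1ccc([N+](=O)[O-])cc1`

`COC(=O)Oc1cc[c:4]([O:6]/[C:3](C(F)(F)F)=[N:8]/C)cc1>>COC(=O)Oc1cc[c:4]([N:8](C)[C:3](C(F)(F)F)=[O:6])cc1`

One class holds both reactions shown: taken from left to right as drawn, either one is a Chapman rearrangement.

The single change between the two structures is one ring substituent: the nitro member carries a nitro group, and the methoxycarbonyloxy member carries a methoxycarbonyloxy group, bound to the ring through an oxygen atom. On the left-hand side of each reaction stands one molecule with a benzene ring. Its ring carbon C4 is bonded to O6, O6 is bonded to C3, and C3 carries a trifluoromethyl group and a double bond to N8, which bears a methyl group. On the right-hand side stands one isomeric molecule, an amide: N8 is bonded to the methyl carbon, to the ring carbon C4 and to C3, and C3 carries O6 as its carbonyl oxygen. The bond changes are common to both reactions. The right-hand side has the new C4-N8 bond, and the C4-O6 bond is lost. C3-O6 rises to a double bond, and C3-N8 drops to a single bond. The changed group stands on the ring carbon para to C4 on both sides of each reaction. That carbon lies three ring bonds from C4, four bonds from O6 on the left-hand side and four bonds from N8 on the right-hand side.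

Neither the kind of energy nor the level changes: each number is an electronic reaction energy at B3LYP-D3(BJ)/def2-SVP; the four numbers rest on the structures optimised in the gas phase; right-hand side less left-hand side, taken between the reactant and the product, each at its lowest located minimum: that is either member's reaction energy; a difference of 1.0 kcal/mol or less is too close to call; above that, the lower reaction energy is the more negative or less positive one. In the gas phase the nitro member shows a reaction energy of -19.8 kcal/mol, the methoxycarbonyloxy member one of -21.9 kcal/mol; the methoxycarbonyloxy member's reaction energy is the lower of the two, by 2.1 kcal/mol. In a conductor-like polarizable continuum model of toluene, -21.5 kcal/mol is computed as the reaction energy of the nitro member, -23.6 kcal/mol as that of the methoxycarbonyloxy member; the methoxycarbonyloxy member's reaction energy is the lower of the two, by 2.1 kcal/mol. Run the methoxycarbonyloxy member's reaction forwards and the nitro member's backwards, on paper: the energy of that exchange is the methoxycarbonyloxy member's reaction energy less the nitro member's. The shifts from the gas phase to the conductor-like model of toluene are -1.7 kcal/mol (the nitro member) and -1.7 kcal/mol (the methoxycarbonyloxy member); the difference is -2.1 kcal/mol both times: unchanged to the tenth. For this class the count runs over 178 pairs, which draw on 132 reactions: the median sizes are 0.7 kcal/mol for the shift of a reaction energy and 0.2 kcal/mol for the change of a difference; in eight pairs out of ten the change stays at 0.5 kcal/mol or less; ranking is possible in the gas phase for 67 pairs: in the conductor-like model of toluene the ranking comes out the same in 53, opposite in none, too close to call in 14; that count includes this pair. For one more pair from the class, take the difference as it stands in the gas phase and use that value in the conductor-like model of toluene: eight pairs out of ten stay within 0.5 kcal/mol; the lower member stays the lower in 53 of 67 pairs that can be ranked; single reaction energies are shifted at least twice as much, 0.7 kcal/mol against 0.2 kcal/mol in the median; agreement between the two settings is counted; the accuracy of the continuum model is a separate matter. In this pair the difference is the same to the tenth at both settings, within the rule's 0.5 kcal/mol; and the methoxycarbonyloxy member keeps the lower reaction energy from the gas phase to the conductor-like model of toluene.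

How often such an estimate holds was counted on some computed cases of the class; for further cases it may hold less often.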